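`CO[CH:3]=[C:8]=O.FC(F)(F)C=[C:7]=[O:2]`

Two new bonds have to be made, C3-C7 and C8-O2, and two existing bonds change in the same step: C3-C8 drops to a single bond, and C7-O2 drops to a single bond. One partner is `CO[CH:3]=[C:8]=O`, in which C3 carries a methoxy group and is doubly bonded to C8, and C8 in turn carries a doubly bonded oxygen. The other partner is `[O:2]=[C:7]=CC(F)(F)F`, in which C7 is doubly bonded to O2 and also to a carbon that bears the trifluoromethyl group. In the product `CO[C@H:3]1[C:8](=O)[O:2]/[C:7]1=C\C(F)(F)F`, the atoms C3, C8, O2 and C7 are linked in a ring; C8 keeps its doubly bonded oxygen, and C7 keeps its double bond to the carbon with the trifluoromethyl group. The drawn product thus contains a four-membered ring. As drawn, from left to right, this step is a [2+2] cycloaddition of two ketenes to a 4-alkylidene beta-lactone (the diketene type).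

How high is the saddle point between the separated molecules and this ring? One saddle point can carry several correct numbers, so what exactly does a quoted barrier refer to, and how far apart do the numbers lie? Barriers are counted from the separated molecules; unless something else is named they are given in electronic energy, in the gas phase, at ωB97M-V/def2-TZVP//B3LYP-D3(BJ)/def2-SVP. For this pair of molecules the calculation finds an 11.5 kcal/mol barrier in electronic energy above the separated molecules at ωB97M-V/def2-TZVP//B3LYP-D3(BJ)/def2-SVP in the gas phase.

Zero-point energy is the vibrational energy that a molecule retains in its lowest vibrational state, even at absolute zero. What happens to the figure once this term enters for the saddle point and for the separated molecules? The saddle point then stands at a 12.8 kcal/mol barrier in electronic energy with zero-point energy above the separated molecules at ωB97M-V/def2-TZVP//B3LYP-D3(BJ)/def2-SVP in the gas phase. Going from electronic energy to electronic energy with zero-point energy at B3LYP-D3(BJ)/def2-SVP in the gas phase raises the barrier, counted from the separated molecules, by 1.3 kcal/mol.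

Enthalpy is the next kind of energy on the way. With it, the calculation arrives at a 12.4 kcal/mol barrier in enthalpy above the separated molecules at ωB97M-V/def2-TZVP//B3LYP-D3(BJ)/def2-SVP in the gas phase. Going from electronic energy to enthalpy at B3LYP-D3(BJ)/def2-SVP in the gas phase moves the barrier, counted from the separated molecules, by 0.9 kcal/mol, which counts as about the same.

What does the step to free energy do? The harmonic treatment leads to a 24.8 kcal/mol barrier in free energy (harmonic, 1 atm) above the separated molecules at ωB97M-V/def2-TZVP//B3LYP-D3(BJ)/def2-SVP in the gas phase. Going from electronic energy to free energy (harmonic, 1 atm) at B3LYP-D3(BJ)/def2-SVP in the gas phase raises the barrier, counted from the separated molecules, by 13.3 kcal/mol.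

The low modes can be handled in another way. Treated after Grimme, they lead to a 25.8 kcal/mol barrier in free energy (low modes after Grimme, 1 atm) above the separated molecules at ωB97M-V/def2-TZVP//B3LYP-D3(BJ)/def2-SVP in the gas phase.

The standard state is the remaining choice, and it applies to both of these treatments. What does a change of standard state do to each free energy? The harmonic treatment now comes to a 22.9 kcal/mol barrier in free energy (harmonic, 1 M) above the separated molecules at ωB97M-V/def2-TZVP//B3LYP-D3(BJ)/def2-SVP in the gas phase. For the treatment after Grimme, the calculation places the saddle point at a 23.9 kcal/mol barrier in free energy (low modes after Grimme, 1 M) above the separated molecules at ωB97M-V/def2-TZVP//B3LYP-D3(BJ)/def2-SVP in the gas phase.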